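Two bonds have to be made in `CC(=O)O/[CH:1]=[CH:3]/[CH:8]=[CH2:4].c1ccc([CH:7]=[S:5])cc1>>CC(=O)O[C@@H:1]1[CH:3]=[CH:8][CH2:4][C@H:7](c2ccccc2)[S:5]1`: C4-C7 and C1-S5 are the new bonds. In the same step C7-S5 drops to a single bond, C3-C1 and C4-C8 each drop to a single bond, and C8-C3 rises to a double bond. On the diene, C1 carries the acetoxy group and C4 is the methylene end. On the thiocarbonyl partner, C7 carries the phenyl group and S5 is the sulfur. Joining these ends closes a six-membered ring that holds C1, C3, C8, C4, C7 and S5.

The step drawn here, read from left to right, is a hetero-Diels-Alder reaction of a diene with a thiocarbonyl compound.

The transition state in the calculation is endo, with phenyl as the reference group.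

A chemist planning this step wants one number: how high is the barrier? Behind that stand two further questions. Which kind of energy is meant, and from which starting point is it counted?

To fix the terms, here the level is ωB97M-V/def2-TZVP//B3LYP-D3(BJ)/def2-SVP in the gas phase, energies are told in electronic energy and a barrier is measured from the separated molecules, save where something else is named. The calculation gives a barrier of 9.1 kcal/mol at ωB97M-V/def2-TZVP//B3LYP-D3(BJ)/def2-SVP in the gas phase, in electronic energy, above the separated molecules.

What happens to that figure as each correction is brought in? Zero-point energy enters with a barrier of 10.5 kcal/mol at ωB97M-V/def2-TZVP//B3LYP-D3(BJ)/def2-SVP in the gas phase, in electronic energy with zero-point energy, above the separated molecules.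

Heat is the next thing to bring in. The enthalpy of activation is the heat content of the transition state minus that of the starting molecules, with vibrations and thermal motion counted in. For this step the computed value is a barrier of 9.8 kcal/mol at ωB97M-V/def2-TZVP//B3LYP-D3(BJ)/def2-SVP in the gas phase, in enthalpy, above the separated molecules.

Free energy comes next, and here the saddle point stands at a barrier of 23.6 kcal/mol at ωB97M-V/def2-TZVP//B3LYP-D3(BJ)/def2-SVP in the gas phase, in free energy (harmonic, 1 atm), above the separated molecules. Treating the low modes after Grimme brings a barrier of 24.9 kcal/mol at ωB97M-V/def2-TZVP//B3LYP-D3(BJ)/def2-SVP in the gas phase, in free energy (low modes after Grimme, 1 atm), above the separated molecules. A change of standard state gives a barrier of 21.8 kcal/mol at ωB97M-V/def2-TZVP//B3LYP-D3(BJ)/def2-SVP in the gas phase, in free energy (harmonic, 1 M), above the separated molecules. With both changes in place, the figure is a barrier of 23.0 kcal/mol at ωB97M-V/def2-TZVP//B3LYP-D3(BJ)/def2-SVP in the gas phase, in free energy (low modes after Grimme, 1 M), above the separated molecules.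

Every figure so far starts from the separated molecules. Where else can the count begin? The two partners also meet in a complex, the minimum at the reactant end of the path. From that complex the calculation shows a barrier of 12.4 kcal/mol at ωB97M-V/def2-TZVP//B3LYP-D3(BJ)/def2-SVP in the gas phase, in electronic energy, above the complex of the two partners. In enthalpy the same count comes to a barrier of 11.9 kcal/mol at ωB97M-V/def2-TZVP//B3LYP-D3(BJ)/def2-SVP in the gas phase, in enthalpy, above the complex of the two partners. In free energy it comes to a barrier of 15.3 kcal/mol at ωB97M-V/def2-TZVP//B3LYP-D3(BJ)/def2-SVP in the gas phase, in free energy (harmonic, 1 M), above the complex of the two partners.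

How far apart do the two starting points lie? Counted from the complex of the two partners the barrier in electronic energy at B3LYP-D3(BJ)/def2-SVP in the gas phase is 5.6 kcal/mol higher than counted from the separated molecules. Keep basis-set superposition in mind: with a double-zeta basis, partners that sit close use each other's basis functions, so the complex and the saddle point both come out a few kcal/mol too low relative to the separated molecules.

Where does the step lead? The ring closure has a reaction energy of -27.9 kcal/mol at B3LYP-D3(BJ)/def2-SVP in the gas phase, in electronic energy, between the minima at the two ends of the path. The step shows a reaction energy of -34.1 kcal/mol at ωB97M-V/def2-TZVP//B3LYP-D3(BJ)/def2-SVP in the gas phase, in electronic energy, between the minima at the two ends of the path.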